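`C/[N+:8]([CH2-:7])=[CH:1]/C#N.FC(F)(F)[CH:6]=[CH2:9]`

Let us take this cycloaddition slowly, starting with the bonds. Two new bonds have to be made: C1-C9 forms, and C7-C6 forms. Nothing on the list breaks outright. Here is the whole reaction with its labels: `C/[N+:8]([CH2-:7])=[CH:1]/C#N.FC(F)(F)[CH:6]=[CH2:9]>>C[N:8]1[CH2:7][C@@H:6](C(F)(F)F)[CH2:9][C@@H:1]1C#N`.

Look at the first partner, `C/[N+:8]([CH2-:7])=[CH:1]/C#N`. Its nitrogen N8 carries a formal positive charge and a methyl group. On one side of N8 you find the methylene carbon C7, drawn with a formal negative charge. On the other side you find C1, which bears the cyano group. The second partner is `FC(F)(F)[CH:6]=[CH2:9]`, an alkene whose carbon C6 holds the trifluoromethyl group, while C9 is the unsubstituted methylene end. In the product `C[N:8]1[CH2:7][C@@H:6](C(F)(F)F)[CH2:9][C@@H:1]1C#N` the atoms C1, N8, C7, C6 and C9 are joined into a five-membered ring. C9-C6 drops to a single bond, and so does C1-N8. You can read all of that off the drawings.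

What can you not read off them? Where on the path does the transition state lie? How high is it? Do the two new bonds change together or one after the other? Let us walk along the path and see.

One word on bookkeeping is needed at the start: charges are IAO charges and bond orders are Wiberg bond orders in the IAO basis. And for the energies, what follows is electronic energy at B3LYP-D3(BJ)/def2-SVP in the gas phase wherever nothing else is named, with each barrier counted from the complex of the two partners. The shape of the transition state is endo.

How many stages does the path have? In the calculation, the path has a single stage. Where does the top of the path sit? The transition state comes at 37% of the stretch of the path in which the bonds change. Now look at the two gaps between the partners at that place, C1 to C9 and C7 to C6, and at the energy: at 37% of the stretch of the path in which the bonds change the electronic energy at B3LYP-D3(BJ)/def2-SVP in the gas phase is 4.0 kcal/mol above the complex of the two partners, with C1-C9 at 2.44 Å (bond order 0.27), C7-C6 at 2.39 Å (0.26). What does that say about the position of the saddle point? Judged by how far the bond changes have come, the transition state is early.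

How high is the climb, then? The path's own level puts it at a 4.0 kcal/mol barrier in electronic energy above the complex of the two partners at B3LYP-D3(BJ)/def2-SVP in the gas phase. A single-point energy on the same geometries yields a 5.1 kcal/mol barrier in electronic energy above the complex of the two partners at ωB97M-V/def2-TZVP//B3LYP-D3(BJ)/def2-SVP in the gas phase.

Now the question about the pair of bonds. Which of them has come further at the top? Computed bond orders settle it: C1-C9 and C7-C6 are about equally far along at the transition state. You may also ask where each one passes the midpoint of its own change. For the bond at the cyano-bearing carbon, C1-C9 reaches half of its change at 56% of the stretch of the path in which the bonds change. For the bond at the carbon with the trifluoromethyl group, C7-C6 reaches half of its change at 55% of that stretch.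

What remains is the product end of the path. Keep your eye on the same two distances and their bond orders, and on where the energy now stands relative to the complex. Close to the end of the stretch the ring looks like this: at 98% of the stretch of the path in which the bonds change the electronic energy at B3LYP-D3(BJ)/def2-SVP in the gas phase is 36.9 kcal/mol below the complex of the two partners, with C1-C9 at 1.71 Å (bond order 0.90), C7-C6 at 1.67 Å (0.91).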